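How high is the barrier when the open bromo cation `[CH2:5]=[CH:6][CH+][C:2](=[CH2:7])Br` closes to the ring cation `BrC1=C[CH+]CC1`, and what does its transition state look like?

On seeing the two structures, the forecaster thought of an electrocyclic ring closure in which the chain ends C5 and C7 would twist toward each other and join. It reasoned that the bromine on C2 could not share in the positive charge of the open chain and would mainly pull electrons away inductively. In the ring the forecaster expected the charge to spread over C2 and C6, so the bromine would sit on a charged carbon and could donate a lone pair into it. That change should make the closure more downhill than for the bare parent cation. The forecaster reasoned that the same shift should also pull the transition state down in energy.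

Two costs would remain. The chain would have to rotate out of its extended form into a U shape, and that motion should cost some conjugation. The ends would then have to twist and pyramidalize, and the cation should give up some delocalization as the new sigma bond grew. The forecaster judged that the bromine should bring the barrier somewhat under that of the parent cation. The forecaster expected C5-C7 to be still stretched at the transition state, since the sigma bond would be only partly made and the pi system largely intact. The forecaster judged the transition state central, with bond formation under way and the charge still mainly in the open pattern.

Now let us go through it patiently, beginning with what the drawing alone tells you. C7 is a methylene end on C2, which carries the bromine, and C5 is the methylene end on C6. The carbon between C2 and C6 bears the positive charge as drawn. The product is a five-membered ring with the bromine on it. In that ring as drawn, the same carbon is double-bonded to C2, and the positive charge stands on C6. C5-C7 forms, while C5-C6 and C2-C7, drawn as double bonds in the open chain, each drop to a single bond.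

To put numbers on this change, note that energies are given in electronic energy at ωB97M-V/def2-TZVP//B3LYP-D3(BJ)/def2-SVP in the gas phase, unless something else is named, and a barrier is counted from the reactant at its lowest located minimum. Between the two ends, the path runs in one stage.

How tall is the climb? On the geometries optimised at B3LYP-D3(BJ)/def2-SVP, the saddle point's and those of the minima on both sides, the barrier in electronic energy above the reactant at its lowest located minimum in the gas phase comes to 10.5 kcal/mol at B3LYP-D3(BJ)/def2-SVP, 10.3 kcal/mol at B3LYP-D3(BJ)/def2-TZVP, 10.1 kcal/mol at M06-2X/6-31G(d), 8.6 kcal/mol at PBE0-D3(BJ)/def2-TZVP and 9.1 kcal/mol at ωB97M-V/def2-TZVP. The blind forecast of 11.0 kcal/mol for the barrier in electronic energy above the reactant at its lowest located minimum at ωB97M-V/def2-TZVP//B3LYP-D3(BJ)/def2-SVP in the gas phase lies 1.9 kcal/mol over the calculated value and counts as a hit. For the whole step, the calculation assigns the closure a -31.0 kcal/mol reaction energy in electronic energy between the separate, relaxed molecules of the two sides at ωB97M-V/def2-TZVP//B3LYP-D3(BJ)/def2-SVP in the gas phase.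

Turn now to the new bond. The computed path has C5-C7 at 1.54 Å at the product end of the path. Back at the saddle point stands C5-C7 at 2.47 Å at the transition state. On that distance, the forecast of 2.15 Å for C5-C7 is 0.32 Å shorter than the calculated value.

For the electronic side of the picture, by bond order is meant the Wiberg bond order in the IAO basis, by charge the IAO charge, at B3LYP-D3(BJ)/def2-SVP. And the charges at the two chain ends? One end carbon carries a charge of -0.10 e on C5 at the reactant end of the path and a charge of -0.13 e on C5 at the transition state. The other has a charge of -0.13 e on C7 at the reactant end of the path and a charge of -0.15 e on C7 at the transition state.

What remains is the look of the saddle point. The calculation gives it a C5-C7 bond order of 0.29, beside a C5-C6 bond order of 1.49 and a C2-C7 bond order of 1.48. C5-C7 stands at 20% of its change in bond order. The blind forecast that the transition state would be central does not hold: the transition state is early.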